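Student: What exactly is drawn in this step, atom by atom, and where does each transferred hydrogen end up?

Tutor: Let us begin with the drawing, which shows the groups on and next to the reacting atoms: `[BH3-:8][NH3+:1].c1cc([C:5](C2CC2)=[O:6])co1>>[BH2:8][NH2:1].c1cc([C@@H:5](C2CC2)[OH:6])co1`. The step drawn here, read from left to right, is a transfer of two hydrogens from an amine borane to a carbonyl group. In the amine borane, N1 and B8 are bonded to each other. N1 carries three hydrogens and a formal positive charge, one of the hydrogens being H1. B8 carries three hydrogens and a formal negative charge, one of them being H8. In the other molecule, C5 is the carbonyl carbon, doubly bonded to O6. Beside O6, C5 bears a three-membered cyclopropyl ring and a five-membered furan ring, which is joined through a ring carbon that is not adjacent to the ring oxygen. H1-N1 breaks and H1-O6 forms. B8-H8 breaks and H8-C5 forms. C5-O6 drops to a single bond. On the product side, O6 is a hydroxyl oxygen, and C5 carries four different groups, with one configuration drawn at that centre. N1 and B8 carry two hydrogens each and no formal charge.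

The zero of every barrier is the separated molecules; barriers are told in electronic energy, at B3LYP-D3(BJ)/def2-SVP; nothing was optimised in a solvent model: the gas-phase geometries are kept, and the energy in such a model is computed on them as they are. From the gas phase to a conductor-like polarizable continuum model of acetonitrile this step's barrier goes from 4.8 kcal/mol to 15.1 kcal/mol, a shift of +10.3 kcal/mol with the change of medium. In the class as counted, 62 steps, the barrier shifts by a median of +9.6 kcal/mol, in eight of ten steps by +8.3 kcal/mol to +10.7 kcal/mol; this step is one of the counted; it lies within that span. If a further step of this class is in question, add 9.6 kcal/mol to its barrier in the gas phase to estimate the one in the conductor-like model of acetonitrile; the margin on that is 1.3 kcal/mol, the span's greatest distance from the median; the margin is as wide as the shift scatters in the class and says nothing of a model's accuracy. For the step at hand, 4.8 kcal/mol plus 9.6 kcal/mol gives 14.4 kcal/mol; the calculation in the conductor-like model of acetonitrile gives 15.1 kcal/mol, and that leaves 0.7 kcal/mol, inside the margin; with nothing added the gap would be 10.3 kcal/mol.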